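Question: which bonds does this step make between its two partners, and what sits at the atoms that react? The step as drawn is `C/[N:4]=[N+:7](\C)[N-:5]C(=O)C(F)(F)F.O=[N+]([O-])[CH:9]=[CH2:3]>>C[N:4]1[N:7](C)[N:5](C(=O)C(F)(F)F)[CH2:3][C@H:9]1[N+](=O)[O-]`. The step drawn here, read from left to right, is a 1,3-dipolar cycloaddition of an azimine to an alkene.

The azimine chain runs N4, N7, N5. N4, at one end, carries a methyl group and is drawn with a double bond to N7. N7, the middle atom, carries another methyl group and the formal positive charge. N5, at the other end, carries the formal negative charge and a trifluoroacetyl group, attached through its carbonyl carbon. The alkene partner is nitroethene: C9 carries the nitro group and one hydrogen, and C3 is the methylene end, with two hydrogens. On the product side the two molecules are one. The new bond N4-C9 joins the end of the chain at N4 to the carbon with the nitro group, and the new bond N5-C3 joins the end bearing the trifluoroacetyl group to the methylene carbon. N4-N7 drops to a single bond, and C9-C3 drops to a single bond. The formal charges on N7 and N5 are gone, and the three nitrogen atoms of the chain are neutral in the product. The product holds a five-membered ring of three adjacent nitrogen atoms and two adjacent carbon atoms. C9 is drawn in it as a stereocentre.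

Both levels are run on one set of geometries, from B3LYP-D3(BJ)/def2-SVP; a reaction energy is the difference between the separate, relaxed molecules of the two sides; the energies are electronic, in the gas phase. At B3LYP/def2-SVP this step's reaction energy is -37.2 kcal/mol; at B3LYP-D3(BJ)/def2-SVP it is -45.3 kcal/mol; that is a shift of -8.1 kcal/mol. In this class, with 232 steps counted, the median shift is -9.4 kcal/mol, with eight of ten between -10.9 kcal/mol and -7.8 kcal/mol; among those counted, this step lies inside that span. On a further step of the class, take 9.4 kcal/mol off its reaction energy at B3LYP/def2-SVP to estimate the one at B3LYP-D3(BJ)/def2-SVP; the margin is 1.6 kcal/mol, as far as that span reaches from the median; the margin is on the shift between the two levels alone, not on how accurate either level is. This step by the rule: -37.2 kcal/mol less 9.4 kcal/mol comes to -46.6 kcal/mol; the value computed at B3LYP-D3(BJ)/def2-SVP is -45.3 kcal/mol; 1.3 kcal/mol apart, inside the margin.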